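`[CH2:6]=[N+:8]=[N-:1].c1csc([C:3]#[CH:2])c1`

Two bonds have to be made, C6-C3 and N1-C2. As drawn, no bond has to be broken outright. Here is the reaction on the board: `[CH2:6]=[N+:8]=[N-:1].c1csc([C:3]#[CH:2])c1>>c1csc([C:3]2=[CH:2][N:1]=[N:8][CH2:6]2)c1`. Let us read it slowly. On the left stand two molecules. One is the diazo compound `[CH2:6]=[N+:8]=[N-:1]`, a chain of three atoms, with its methylene end C6 joined to N8 and the terminal nitrogen N1 on the other side of N8. The other is the alkyne `[CH:2]#[C:3]c1cccs1`, whose carbon C3 carries the thiophene ring and whose carbon C2 carries a hydrogen. Each molecule brings two atoms to the new bonds: C6 and N1 from the diazo compound, C3 and C2 from the alkyne. On the right stands one molecule, `[CH:2]1=[C:3](c2cccs2)[CH2:6][N:8]=[N:1]1`, and its new ring holds five atoms: C6, C3, C2, N1 and N8. C6 ends up as a ring methylene between C3 and N8. C6-N8 drops to a single bond. C3-C2 is a triple bond on the left and a double bond on the right. N8-N1 is drawn double on both sides of the arrow. The thiophene ring stands on C3 on both sides.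

As drawn, from left to right, this step is a 1,3-dipolar cycloaddition of a diazo compound to an alkyne.

Now we want numbers, so we agree on our terms. Energies are given in electronic energy at B3LYP-D3(BJ)/def2-SVP in the gas phase and a barrier is counted from the complex of the two partners, unless something else is named. The bond orders are of Wiberg's kind, in the IAO basis and the charges are IAO charges.

We go along the path from the left-hand end and keep our eyes on C6 and C3, and on N1 and C2. 24% of the way along the stretch of the path in which the bonds change, the electronic energy at B3LYP-D3(BJ)/def2-SVP in the gas phase lies 16.5 kcal/mol above the complex of the two partners; C6-C3 measures 2.40 Å (bond order 0.20), N1-C2 measures 2.36 Å (0.18).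

How high is the barrier? The calculation gives a barrier of 17.5 kcal/mol at B3LYP-D3(BJ)/def2-SVP in the gas phase, in electronic energy, above the complex of the two partners. Right beside it stands a barrier of 19.6 kcal/mol at ωB97M-V/def2-TZVP//B3LYP-D3(BJ)/def2-SVP in the gas phase, in electronic energy, above the complex of the two partners.

And where does the transition state lie? 33% of the stretch of the path in which the bonds change lies before the transition state. How far have the forming bonds come there? The two forming bonds have made 27% of their change in bond order at the transition state, on average: by that measure (under 40% early, over 60% late) it is early; where it lies on the way, in per cent of the stretch, is another measure. The path has a single stage.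

Beyond the transition state we return to C6 and C3, and to N1 and C2. 49% of the way along the stretch of the path in which the bonds change, the electronic energy at B3LYP-D3(BJ)/def2-SVP in the gas phase lies 12.6 kcal/mol above the complex of the two partners; C6-C3 measures 2.09 Å (bond order 0.55), N1-C2 measures 2.11 Å (0.50). The path goes on beyond the point at 49% of that stretch: the energy there is still 64.1 kcal/mol above the minimum at the product end of the path. For the step as drawn, the calculation finds a -51.5 kcal/mol reaction energy at B3LYP-D3(BJ)/def2-SVP in the gas phase, in electronic energy, between the minima at the two ends of the path.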